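The bonds to be made and broken, named by their labels, come straight off the reaction as drawn: `CC[N+:3](=[CH2:7])[O-:8].CC(=O)[C:2]#[CH:6]>>CC[N:3]1[CH2:7][C:2](C(C)=O)=[CH:6][O:8]1`. The step drawn here, read from left to right, is a 1,3-dipolar cycloaddition of a nitrone to an alkyne.

Two new bonds form, C7-C2 and O8-C6, and each joins one molecule to the other. Nothing is cut clean through: every atom keeps the neighbours it came in with, and what gives way is multiple bonding. C7-N3 drops to a single bond. C2-C6, a triple bond in the alkyne, drops to a double bond.

Now the two molecules. The nitrone has three reacting atoms in a row: C7, N3 and O8. C7 is a methylene end with two hydrogens, double-bonded to N3. N3 carries the ethyl group and the positive formal charge, and O8, singly bonded to N3, carries the negative one. The alkyne brings its two carbons. C6 is the open end of the triple bond and bears one hydrogen. C2 is the inner carbon and bears the acetyl group, whose carbonyl is untouched in the drawing.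

The pairing as drawn is a definite one: the methylene end C7 goes to the acetyl-bearing carbon C2, and the oxygen O8 goes to the hydrogen-bearing carbon C6.

The product has a new five-membered ring of N3, C7, C2, C6 and O8, and both formal charges are gone. N3 is a neutral ring nitrogen with its ethyl group, C7 is a ring methylene, C2 and C6 share the ring double bond, with the acetyl group on C2 and the hydrogen on C6, and O8 is bonded to N3 and C6.

Barriers from the complex of the two partners, in electronic energy, in the gas phase, on geometries optimised at B3LYP-D3(BJ)/def2-SVP. From the separated molecules this step's barrier at B3LYP-D3(BJ)/def2-SVP reads 1.7 kcal/mol; they first bind to a complex 9.2 kcal/mol below them, and from that complex the barriers here are counted. The depth of the complex is no sharp number here: in a double-zeta basis close partners borrow each other's basis functions, and that lowers both the complex and the transition state by a few kcal/mol against the separated molecules. 10.9 kcal/mol at B3LYP-D3(BJ)/def2-SVP, 13.0 kcal/mol at B3LYP-D3(BJ)/def2-TZVP: this step's barrier moves by +2.1 kcal/mol between the two. The class's own record, 230 steps computed alike: a median move of +2.1 kcal/mol, eight of ten from +1.3 kcal/mol to +2.6 kcal/mol: this step lies inside that span. For a next step of this class computed alike: add the class's median to the barrier at B3LYP-D3(BJ)/def2-SVP and allow for 0.8 kcal/mol: in eight of ten or more of these steps the sum lay that near the barrier at B3LYP-D3(BJ)/def2-TZVP. For this step too the sum came within the allowance: 13.0 kcal/mol, 0.0 kcal/mol from its barrier at B3LYP-D3(BJ)/def2-TZVP; taken as it is, the barrier at B3LYP-D3(BJ)/def2-SVP misses that at B3LYP-D3(BJ)/def2-TZVP by 2.1 kcal/mol; this step is itself among the 230 steps counted.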